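`N#Cc1cccc([C@H:9]2[CH:8]=[C:2](C(F)(F)F)[O:6]2)c1`

A: O6-C9 is the one bond that has to break in `N#Cc1cccc([C@H:9]2[CH:8]=[C:2](C(F)(F)F)[O:6]2)c1>>N#Cc1cccc(/[CH:9]=[CH:8]/[C:2](C(F)(F)F)=[O:6])c1`.

B: And what changes around it?

A: O6-C2 rises to a double bond, C8-C9 rises to a double bond, and C2-C8 drops to a single bond.

B: Read the two sides for me.

A: The reactant as drawn holds a four-membered ring. Its ring atoms are O6, C2, C8 and C9. C2 carries the trifluoromethyl group, and C9 carries a benzene ring with a cyano group meta to it. On the right the ring is gone: an open chain runs from the benzene ring through C9, C8 and C2 to O6, with the trifluoromethyl group still on C2 and the double bond between C9 and C8 drawn trans.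

A: The step drawn here, read from left to right, is a four-electron ring opening of a 2H-oxete.

B: Then the questions are plain. How high is the saddle point of this opening? From where is that height counted? And what does the number become at other levels on the same geometries?

A: For everything below, energies are given in electronic energy at ωB97M-V/def2-TZVP//B3LYP-D3(BJ)/def2-SVP in the gas phase, unless something else is named, and a barrier is counted from the reactant at its lowest located minimum. On that footing the opening faces a barrier of 21.0 kcal/mol in electronic energy above the reactant at its lowest located minimum at ωB97M-V/def2-TZVP//B3LYP-D3(BJ)/def2-SVP in the gas phase.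

B: The minimum at the reactant end of the path is a starting point of its own. What does the count from there come to?

A: From that minimum the calculation has a barrier of 21.1 kcal/mol in electronic energy above the minimum at the reactant end of the path at ωB97M-V/def2-TZVP//B3LYP-D3(BJ)/def2-SVP in the gas phase.

B: Now hold the geometries and change the level. What does each give?

A: Keeping the structures of the saddle point and of the minima on both sides as B3LYP-D3(BJ)/def2-SVP gave them, the barrier in electronic energy above the reactant at its lowest located minimum in the gas phase is 16.9 kcal/mol at B3LYP-D3(BJ)/def2-SVP, 23.1 kcal/mol at M06-2X/6-311+G(d,p), 23.4 kcal/mol at M06-2X/def2-TZVP, 19.2 kcal/mol at PBE0-D3(BJ)/def2-TZVP and 21.0 kcal/mol at ωB97M-V/def2-TZVP.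

B: Set the others against the level that made the geometries, one at a time.

A: Set against B3LYP-D3(BJ)/def2-SVP, M06-2X/6-311+G(d,p)//B3LYP-D3(BJ)/def2-SVP raises the barrier, counted from the reactant at its lowest located minimum, by 6.2 kcal/mol, both in electronic energy in the gas phase.

B: The next?

A: Set against B3LYP-D3(BJ)/def2-SVP, M06-2X/def2-TZVP//B3LYP-D3(BJ)/def2-SVP raises the barrier, counted from the reactant at its lowest located minimum, by 6.5 kcal/mol, both in electronic energy in the gas phase.

B: And the third?

A: Set against B3LYP-D3(BJ)/def2-SVP, PBE0-D3(BJ)/def2-TZVP//B3LYP-D3(BJ)/def2-SVP raises the barrier, counted from the reactant at its lowest located minimum, by 2.3 kcal/mol, both in electronic energy in the gas phase.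

B: Where does the step lead?

A: The step has a reaction energy in electronic energy between the minima at the two ends of the path at ωB97M-V/def2-TZVP//B3LYP-D3(BJ)/def2-SVP in the gas phase that comes to -26.5 kcal/mol. The same path has a reaction energy in electronic energy between the minima at the two ends of the path at B3LYP-D3(BJ)/def2-SVP in the gas phase that comes to -32.1 kcal/mol.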